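What the forecaster had to work with: the drawn structures, the bonds that change, the level, the medium and the question, with none of the calculation's numbers. The reaction as drawn is `COc1ccc([C:2](=[O:6])[CH:5]=[C:3]=[O:9])cc1.[CH:8]#[CH:1]>>COc1ccc(-[c:2]2[o:6][cH:8][cH:1][c:3](=[O:9])[cH:5]2)cc1`. The step drawn here, read from left to right, is a [4+2] cycloaddition of an alpha-oxoketene with an alkyne to a 4H-pyran-4-one. Partner A is `COc1ccc([C:2](=[O:6])[CH:5]=[C:3]=[O:9])cc1`, which bears C2, C3, C5, O6 and O9, and partner B is `[CH:8]#[CH:1]`, which bears C1 and C8. Reading the left side, C2 bears O6 and the methoxyphenyl group, C5 links C2 to C3, and C3 bears O9. Two bonds form, O6-C8 and C3-C1, and they close the ring of the product. Going round that ring, the atoms run O6, C8, C1, C3, C5, C2 and back to O6, with O9 as the carbonyl oxygen on C3.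

The forecaster reasoned that the conjugated ring closing here would make the step strongly downhill, which should leave the transition state early. The forecaster argued that C3, the central carbon of the ketene unit, should be highly electrophilic and that O6 should be a much weaker nucleophile toward an unactivated alkyne carbon. The forecaster expected a tight C3-C1 contact at the transition state and a much looser O6-C8 contact. Partner B was thought to be a poor reactant for lack of a polarizing substituent, and the forecaster reasoned that its strong triple bond would push the barrier up.

Now the calculation. It locates a saddle point with a single imaginary frequency of 469i cm-1, and the path runs in one stage. How far apart are the forming atoms there? At the carbon end the optimised structure has a C3-C1 distance of 2.09 Å at the transition state, and the forecast of 2.08 Å for C3-C1 is 0.01 Å shorter than the calculated value and counts as a hit. At the oxygen end it has an O6-C8 distance of 2.17 Å; the forecast of 2.70 Å for O6-C8 is 0.53 Å longer than the calculated value. For scale, compare a C3-C1 distance of 1.47 Å at the product end of the path and an O6-C8 distance of 1.35 Å. In the motion across the saddle point, C3-C1 makes up 72% of the stretching of the two forming bonds in the imaginary mode, and O6-C8 makes up 28% of the stretching of the two forming bonds in the imaginary mode.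

Next, how far have the bonds come? Bond orders are Wiberg bond orders in the IAO basis and charges are IAO charges, at B3LYP-D3(BJ)/def2-SVP. O6-C8 stands at 17% of its change in bond order at the transition state, and C3-C1 stands at 30% of its change in bond order. The two forming bonds have made 24% of their change in bond order on average, with a synchronicity of 0.71 at the transition state. The blind forecast that the transition state would be early holds: the saddle point is early.

The remaining bonds deserve a look as well. The saddle point has C8-C1 with a bond order of 2.55 at the transition state and C3-O9 with a bond order of 1.94. Around the backbone of partner A, the same structure has C2-C5 with a bond order of 1.20, O6-C2 with a bond order of 1.56 and C5-C3 with a bond order of 1.45.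

Where does the charge go? Partner B has given up 0.12 e of charge at the transition state, and partner A has taken up 0.12 e of charge at the transition state. Atom by atom, C8 carries -0.20 e on C8 at the reactant end of the path and -0.04 e on C8 at the transition state. C3 carries 0.50 e on C3 at the reactant end of the path and 0.44 e on C3 at the transition state. On the orbital side, the gap from the HOMO of partner A to the LUMO of partner B at B3LYP-D3(BJ)/def2-SVP, 7.4 eV, is larger than the gap from the HOMO of partner B to the LUMO of partner A at B3LYP-D3(BJ)/def2-SVP, 6.4 eV.

Energies come last. What follows is electronic energy at ωB97M-V/def2-TZVP on geometries from B3LYP-D3(BJ)/def2-SVP in the gas phase wherever nothing else is named, with each barrier counted from the complex of the two partners. What does it cost to bend the partners into their saddle-point shapes? Here the electronic distortion energy of partner B at B3LYP-D3(BJ)/def2-SVP in the gas phase, 7.8 kcal/mol, is smaller than that of partner A, 15.8 kcal/mol. Against that stands an electronic interaction energy of -8.7 kcal/mol between the two distorted partners at the transition state at B3LYP-D3(BJ)/def2-SVP in the gas phase. Across the whole step the calculation has a reaction energy in electronic energy between the minima at the two ends of the path at ωB97M-V/def2-TZVP//B3LYP-D3(BJ)/def2-SVP in the gas phase that comes to -53.1 kcal/mol. A side note on media: going from the gas phase to the SMD (solvation model based on density) continuum model of toluene at B3LYP-D3(BJ)/def2-SVP, in electronic energy, raises the barrier, counted from the separated molecules, by 1.1 kcal/mol. Likewise, going from the gas phase to the SMD (solvation model based on density) continuum model of acetonitrile at B3LYP-D3(BJ)/def2-SVP, in electronic energy, raises the barrier, counted from the separated molecules, by 2.6 kcal/mol.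

And how high is the climb? Here the barrier in electronic energy above the complex of the two partners in the gas phase, always with the saddle point and the minima on both sides as optimised at B3LYP-D3(BJ)/def2-SVP, comes to 20.6 kcal/mol at B3LYP-D3(BJ)/def2-SVP, 18.6 kcal/mol at B3LYP-D3(BJ)/6-31G(d), 26.5 kcal/mol at M06-2X/6-311+G(d,p), 19.6 kcal/mol at PBE0-D3(BJ)/def2-SVP and 26.5 kcal/mol at ωB97M-V/def2-TZVP. The blind forecast of 27.0 kcal/mol for the barrier in electronic energy above the complex of the two partners at ωB97M-V/def2-TZVP//B3LYP-D3(BJ)/def2-SVP in the gas phase lies 0.5 kcal/mol over the calculated value and counts as a hit.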